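`[CH2:6]=[N+:5]=[N-:4].C1CC1[C:1]#[CH:2]>>C1CC1[C:1]1=[CH:2][N:4]=[N:5][CH2:6]1` and `[CH2:6]=[N+:5]=[N-:4].COC[C:1]#[CH:2]>>COC[C:1]1=[CH:2][N:4]=[N:5][CH2:6]1`.

One class holds both reactions shown: taken from left to right as drawn, either one is a 1,3-dipolar cycloaddition of a diazo compound to an alkyne.

Same in both reactions: the left-hand side has the diazo compound, C6 joined to N5 and N5 to N4, with a formal plus charge on N5 and a formal minus charge on N4, and beside it a terminal alkyne, C1 triple-bonded to C2. The right-hand side is one neutral molecule with a ring of five atoms: C1, C2, N4, N5, C6. Two bonds form, C6-C1 and N4-C2. No bond is lost outright. C6-N5 drops to a single bond, C1-C2 is triple on the left and double on the right, and both formal charges are gone. The one change of group is on C1. In the cyclopropyl member C1 carries a cyclopropyl ring, in the methoxymethyl member a methoxymethyl group, bound through its methylene carbon. On each side that group sits directly on C1, an atom whose bonds change. On the right-hand side C1 is the ring atom between C2 and C6.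

Neither the kind of energy nor the medium changes: each number is an electronic reaction energy in the gas phase; right-hand side less left-hand side, taken between the separate, relaxed molecules of the two sides: that is either member's reaction energy; the four numbers rest on the structures optimised at B3LYP-D3(BJ)/def2-SVP; a difference of 1.0 kcal/mol or less is too close to call; above that, the lower reaction energy is the more negative or less positive one.

At M06-2X/def2-TZVP the cyclopropyl member shows a reaction energy of -51.6 kcal/mol, the methoxymethyl member one of -52.9 kcal/mol: a difference of 1.3 kcal/mol, and the methoxymethyl member lies lower.

For the reaction energy at ωB97M-V/def2-TZVP the calculation returns -55.9 kcal/mol for the cyclopropyl member and -57.3 kcal/mol for the methoxymethyl member: a difference of 1.4 kcal/mol, and the methoxymethyl member lies lower.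

Run the methoxymethyl member's reaction forwards and the cyclopropyl member's backwards, on paper: the energy of that exchange is the methoxymethyl member's reaction energy less the cyclopropyl member's.

The cyclopropyl member's reaction energy shifts by -4.3 kcal/mol between M06-2X/def2-TZVP and ωB97M-V/def2-TZVP; the methoxymethyl member's shifts by -4.4 kcal/mol; the difference was -1.3 kcal/mol and becomes -1.4 kcal/mol: a change of 0.1 kcal/mol.

The count for this class covers 566 pairs built from 491 reactions: the median sizes are 5.2 kcal/mol for the shift of a reaction energy and 0.4 kcal/mol for the change of a difference; in eight pairs out of ten the change stays at 0.7 kcal/mol or less; of 446 pairs with a lower member at M06-2X/def2-TZVP, that member is still the lower at ωB97M-V/def2-TZVP in 436, the other one in none, and the call is too close in 10; this pair is one of the pairs counted for the class.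

Given a further pair from this class, the difference at ωB97M-V/def2-TZVP can be put equal to the one at M06-2X/def2-TZVP, a rule that is off by 0.7 kcal/mol or less eight times out of ten; of the 446 ranked pairs the ranking survives in 436; for a single reaction energy the median shift is 5.2 kcal/mol: at least twice a difference's 0.4 kcal/mol; whether either level is right in itself, these counts do not say.

Held against that rule, this pair's difference changes by 0.1 kcal/mol, within the rule's 0.7 kcal/mol; at M06-2X/def2-TZVP as at ωB97M-V/def2-TZVP, the lower reaction energy belongs to the methoxymethyl member.

How often such an estimate holds was counted on some computed cases of the class; for further cases it may hold less often.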